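Start with what sits on the reacting atoms. In `C[C:4](c1ccccc1)=[N+:7]=[N-:5]` the carbon C4 carries a methyl group and a phenyl ring, and it is joined to N7, which bears the formal positive charge; the end nitrogen N5 bears the negative one. The partner `C1[CH:3]=[CH:8]1` is a ring of three carbons whose double bond C3-C8 has one hydrogen on each end and a methylene group bridging the two.

The product `C[C@@:4]1(c2ccccc2)[N:7]=[N:5][C@@H:8]2C[C@H:3]12` tells what has to happen. C4-C3 forms and N5-C8 forms, so two new bonds tie the ends of the diazo unit to the two alkene carbons. C4-N7 drops to a single bond, and C3-C8 drops to a single bond as well. The small carbon ring stays intact and ends up fused to the new ring that holds both nitrogens. At the saddle point the reacting atoms form a ring of five atoms: C4, N7, N5, C8 and C3.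

For someone planning to use this step, the practical questions are these. How high is the barrier? How far does the figure depend on the level named beside it? A word on conventions comes before any figure: what follows is electronic energy at B3LYP-D3(BJ)/def2-SVP in the gas phase wherever nothing else is named, with each barrier counted from the separated molecules.

On the barrier itself, with the saddle point and the minima on both sides kept as optimised at B3LYP-D3(BJ)/def2-SVP, the barrier in electronic energy above the separated molecules in the gas phase comes to 5.4 kcal/mol at B3LYP-D3(BJ)/def2-SVP, 12.7 kcal/mol at B3LYP/6-31G(d), 4.5 kcal/mol at B3LYP-D3(BJ)/6-31G(d), 5.0 kcal/mol at PBE0-D3(BJ)/def2-SVP and 10.5 kcal/mol at ωB97X-D/def2-TZVP.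

The heat of the step is a separate matter. The geometry's own level assigns the step a -56.4 kcal/mol reaction energy in electronic energy between the separate, relaxed molecules of the two sides at B3LYP-D3(BJ)/def2-SVP in the gas phase. The single points come next, beginning with a -52.4 kcal/mol reaction energy in electronic energy between the separate, relaxed molecules of the two sides at B3LYP/6-31G(d)//B3LYP-D3(BJ)/def2-SVP in the gas phase. Then comes a -60.0 kcal/mol reaction energy in electronic energy between the separate, relaxed molecules of the two sides at B3LYP-D3(BJ)/6-31G(d)//B3LYP-D3(BJ)/def2-SVP in the gas phase. Next in line stands a -65.1 kcal/mol reaction energy in electronic energy between the separate, relaxed molecules of the two sides at PBE0-D3(BJ)/def2-SVP//B3LYP-D3(BJ)/def2-SVP in the gas phase. The list closes with a -60.8 kcal/mol reaction energy in electronic energy between the separate, relaxed molecules of the two sides at ωB97X-D/def2-TZVP//B3LYP-D3(BJ)/def2-SVP in the gas phase.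

Now the shifts in the barrier, in the same order of levels. Going from B3LYP-D3(BJ)/def2-SVP to B3LYP/6-31G(d)//B3LYP-D3(BJ)/def2-SVP, in electronic energy in the gas phase, raises the barrier, counted from the separated molecules, by 7.3 kcal/mol. Going from B3LYP-D3(BJ)/def2-SVP to B3LYP-D3(BJ)/6-31G(d)//B3LYP-D3(BJ)/def2-SVP, in electronic energy in the gas phase, moves the barrier, counted from the separated molecules, by 0.9 kcal/mol, which counts as about the same. Going from B3LYP-D3(BJ)/def2-SVP to PBE0-D3(BJ)/def2-SVP//B3LYP-D3(BJ)/def2-SVP, in electronic energy in the gas phase, moves the barrier, counted from the separated molecules, by 0.4 kcal/mol, which counts as about the same. Going from B3LYP-D3(BJ)/def2-SVP to ωB97X-D/def2-TZVP//B3LYP-D3(BJ)/def2-SVP, in electronic energy in the gas phase, raises the barrier, counted from the separated molecules, by 5.0 kcal/mol.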